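Every bond stays in place through this step, and the start and the end carry the same atoms in the same order, joined in the same way. Here is the molecule: `Cc1cn[c:2]([N:5]([CH3:1])[C:3](=[O:4])[CH2:6][CH2:7]COc2ccc(Cl)c(C)c2)s1`

What happens here is a rotation around the carbon-nitrogen bond in an N-aryl amide. Start your reading at N5, which holds three carbons: the methyl carbon C1, the ring carbon C2, and the carbonyl carbon C3. C2 belongs to a thiazole ring, where it stands between the ring nitrogen and the ring sulfur, and that ring carries a methyl group of its own. C3 holds O4 and the chain that begins with C6 and C7. That chain runs on through an ether oxygen to a benzene ring bearing a chlorine and a methyl group. Behind the energies and structures stands a neural network potential named OrbMol v2.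

Now, what does the drawing leave open? You cannot read from it where each group on N5 stands, what shape the top of the path takes, or what the journey costs. Take these in turn.

Which group on N5 faces O4? C2 and C1 trade places: C2 is on the side of O4 before the turn, C1 after the turn. And how do they stand at the top? At the saddle point both groups on N5 lean toward O4, one on each face of the carbonyl plane. The torsion angle O4-C3-N5-C1 reads 78° at the saddle point, against about 180° before the turn and about 0° after the turn. Before the turn the torsion O4-C3-N5-C2 is about -5°, at the transition state -61°, after the turn about 170°.

Does N5 keep its shape along the way? At the saddle point the sum of the three bond angles at N5 comes to about 345°; it is 359° before the turn and 359° after the turn. What about the bonds at C3? C3-N5 runs from 1.38 Å through 1.45 Å at the transition state to 1.38 Å. C3-O4 moves from 1.22 Å through 1.20 Å at the transition state to 1.21 Å.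

Does the motion stay on that bond alone? C2-N5 turns as well on the way, and C3-C6 turns as well on the way. Before the turn the torsion angle N5-C3-C6-C7 is about -120°, at the saddle point -170°, after the turn about -130°.

The potential imitates ωB97M-V/def2-TZVPD. What, then, does the journey cost? Let us turn to the energies.

Barriers count from the starting minimum, in gas-phase electronic energy. The molecule crosses a 17.1 kcal/mol barrier. The path began from a single starting conformer. And where does it land? The second minimum sits 3.1 kcal/mol above the first. That leaves 14.0 kcal/mol for the reverse step.

Was every route across examined? Just one of the two ways over the top was calculated.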